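The drawing `COC(OC)[C-:5]([N+:3]#[C:1]C)[C:2](C)=[O:9]>>COC(OC)[c:5]1[n:3][c:1](C)[o:9][c:2]1C` places a methyl group on C1, a methyl group on the carbonyl carbon C2, and a dimethoxymethyl group on C5. The step drawn here, read from left to right, is a ring closure of a C-acyl nitrile ylide to an oxazole. The reactant `C[C:1]#[N+:3][C-:5]([C:2](C)=[O:9])C(OC)OC` is an open chain with two formal charges of opposite sign: C5 carries the negative charge and N3 the positive one. N3 is bonded to C5 and, through a triple bond, to C1, so C5, N3 and C1 make up the nitrile ylide unit. C5 is also bonded to C2, the carbon of the acetyl group, and C2 is joined to O9 by a double bond. The product `COC(OC)[c:5]1[n:3][c:1](C)[o:9][c:2]1C` is a neutral oxazole, a five-membered ring with one nitrogen and one oxygen among its atoms. In it, O9 links C2 to C1, and N3 links C1 to C5. The new bond is C1-O9, which closes the ring; no bond between two atoms is gone. C2-O9 drops to a single bond, and C5-C2 rises to a double bond. C1-N3, triple in the reactant, is a double bond in the oxazole. The acetyl group has no counterpart on the product side: C2 and O9 are ring atoms there. Reaction energies are differences between the reactant and the product, each at its lowest located minimum; the comparison is of electronic energies in the gas phase; the two levels differ in how the energy is computed, not in the structures: the geometries are those of B3LYP-D3(BJ)/def2-SVP. From B3LYP-D3(BJ)/def2-SVP to ωB97M-V/def2-TZVP this step's reaction energy goes from -40.9 kcal/mol to -48.3 kcal/mol; that is a shift of -7.4 kcal/mol. In this class, with 54 steps counted, the median shift is -7.9 kcal/mol and eight of ten fall between -8.7 kcal/mol and -6.6 kcal/mol; this step is among those counted and lies inside that span. With a further step of this class in hand, the reaction energy at ωB97M-V/def2-TZVP is estimated as the one at B3LYP-D3(BJ)/def2-SVP less 7.9 kcal/mol, usually to within 1.3 kcal/mol (how far that span reaches from its median); the margin tells how well the one level can stand in for the other in this class, not how accurate either is. On this step: -40.9 kcal/mol less 7.9 kcal/mol gives -48.8 kcal/mol; the calculation at ωB97M-V/def2-TZVP has -48.3 kcal/mol; the difference, 0.5 kcal/mol, is inside the margin; if the 7.9 kcal/mol is left out, the gap comes to 7.4 kcal/mol.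

How often such an estimate holds was counted on some computed cases of the class; for further cases it may hold less often.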